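Here is today's molecule, drawn start and end alike. `COc1ccc(-c2cn3cc(C4=C[CH2:1][N:3]([C:6](=[O:4])[C:5](F)(F)F)[CH2:2]C4)ccc3n2)cc1OC`

Start at the far end of the drawing, at a benzene ring carrying a pair of neighbouring methoxy groups. That ring is bonded to the imidazole half of a fused imidazopyridine, whose ring fusion runs through a bridgehead nitrogen. Walking on, the pyridine half holds a partly saturated ring at an alkene carbon. OrbMol v2 (a neural network potential) produced geometries and energies. That ring contains N3 and a single carbon-carbon double bond. Its methylene C1 sits between N3 and the alkene, while its methylene C2 sits between N3 and a further ring methylene. The ring's two flanks at nitrogen therefore differ, and that difference is what lets us tell the end points apart. N3 also carries the trifluoroacetyl group: C6 holds O4 and C5, and C5 holds the fluorines. The step is a turn around the carbon-nitrogen bond of a tertiary amide.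

The drawing leaves plenty open. Which flank faces O4, and does that change? Which way does the carbonyl pass the ring during the turn? Does C6-N3 stretch on the way up? Does N3 stay planar, or does it fold into a pyramid? Do C6-O4 and C6-C5 respond at all? How tall is the barrier, and does either end form win?

C1 and C2 trade places: C1 is on the side of O4 at the outset, C2 at the finish. The torsion angle O4-C6-N3-C1 is about -5° at the outset, 65° at the top and about 180° at the finish. The dihedral angle O4-C6-N3-C2 reads -62° at the top, against about 180° at the outset and about 0° at the finish. At the top C1 and C2 straddle the carbonyl plane and lean toward O4. C6-N3 moves from 1.35 Å through 1.42 Å at the top to 1.35 Å. The angle sum at N3 is 360° at the outset, about 335° at the top and 360° at the finish. C6-O4 is 1.20 Å at the top, against 1.21 Å at the outset and 1.21 Å at the finish. C6-C5 is 1.55 Å at all three points.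

The potential was built to copy ωB97M-V with def2-TZVPD. Now for the energy side of these notes, taken along the same path. Barriers start from the starting minimum, in gas-phase electronic energy. The turn takes a barrier of 17.8 kcal/mol. The path began from one starting conformer. End minus start is 0.3 kcal/mol, too little to call one the lower. Just one of the two paths over the top was calculated.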